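In the ring of `[cH:1]1[cH:7][n:5][n:11][cH:2][n:10]1`, C2 carries one hydrogen and stands between N10 and N11, while C7 carries one hydrogen and stands between N5 and C1. The alkene `[CH2:3]=[CH:6]C(F)(F)F` has the trifluoromethyl group on C6 and a methylene end at C3. Written with its labels, the reaction is `[cH:1]1[cH:7][n:5][n:11][cH:2][n:10]1.FC(F)(F)[CH:6]=[CH2:3]>>FC(F)(F)[C@H:6]1[C@@H:7]2[CH:1]=[N:10][C@@H:2]([N:11]=[N:5]2)[CH2:3]1`. As drawn, from left to right, this step is a Diels-Alder reaction of an azine with an alkene. Two bonds form, C7-C6 and C2-C3. C6-C3 drops to a single bond. N5-N11 rises to a double bond, and so does C1-N10.

The forecaster reasoned that the three ring nitrogens would leave the ring short of electrons. It argued that the trifluoromethyl group would also pull electron density out of the alkene, and it expected a poor orbital match and a barrier raised by that mismatch. With two nitrogen neighbours, C2 should carry the largest empty-orbital coefficient of the ring. C3 should carry the larger share of the occupied orbital of the alkene. The forecaster concluded that C2-C3 would change before C7-C6. The forecaster judged that the poorly matched partners would meet at a central transition state. It expected a path in one stage with no intermediate.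

What follows is electronic energy at B3LYP-D3(BJ)/def2-SVP in the gas phase wherever nothing else is named, with each barrier counted from the complex of the two partners. Bond orders are Wiberg bond orders in the IAO basis. The pairs to watch are C7 with C6 and C2 with C3: at 1% of the stretch of the path in which the bonds change the electronic energy at B3LYP-D3(BJ)/def2-SVP in the gas phase is 10.0 kcal/mol above the complex of the two partners, with C7-C6 at 2.70 Å (bond order 0.04), C2-C3 at 2.62 Å (0.05).

Where does the transition state lie? The transition state comes at 54% of the stretch of the path in which the bonds change. Again C7-C6 and C2-C3 are the bonds to look at: at 54% of the stretch of the path in which the bonds change the electronic energy at B3LYP-D3(BJ)/def2-SVP in the gas phase is 23.4 kcal/mol above the complex of the two partners, with C7-C6 at 2.18 Å (bond order 0.37), C2-C3 at 2.10 Å (0.41).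

Do the two new bonds change together or one after the other? C2-C3 and C7-C6 are about equally far along at the transition state. C2-C3 is half changed at 59% of the stretch of the path in which the bonds change, and C7-C6 is half changed at 61% of that stretch. As for the sequence, the blind forecast that C2-C3 would change before C7-C6 along the path stays open: the calculation does not settle it. Now the place of the saddle point on the path: the blind forecast that the transition state would be central holds: judged by how far the bond changes have come at the transition state, 41% on average (under 40% early, over 60% late), the transition state is central; the per cent of the stretch says where it lies on the way, which is another measure. The blind forecast that the path would run in one stage holds: the path runs in one stage.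

How high is the climb? The calculation gives a barrier of 25.5 kcal/mol in electronic energy above the complex of the two partners at ωB97M-V/def2-TZVP//B3LYP-D3(BJ)/def2-SVP in the gas phase. The energies of the path itself give a barrier of 23.4 kcal/mol in electronic energy above the complex of the two partners at B3LYP-D3(BJ)/def2-SVP in the gas phase. The blind forecast of 30.0 kcal/mol for the barrier in electronic energy above the complex of the two partners at B3LYP-D3(BJ)/def2-SVP in the gas phase lies 6.6 kcal/mol over the calculated value.

At 54% of the stretch of the path in which the bonds change the path is not yet at its end: the energy there lies 33.9 kcal/mol above the minimum at the product end of the path. The path has a reaction energy of -10.5 kcal/mol in electronic energy between the minima at the two ends of the path at B3LYP-D3(BJ)/def2-SVP in the gas phase.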